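Groups on the reacting atoms, read straight off the drawing: `CC[C:5]#[CH:1].C[BH:6]C>>CC[C:5](=[CH2:1])[B:6](C)C`. On the left, the alkyne `[CH:1]#[C:5]CC` has a triple bond at the end of its chain. C1 is the terminal carbon of that triple bond, and its one substituent is a hydrogen. C5 is the internal carbon and carries an ethyl group, whose methylene sits directly on C5, with the methyl end of the ethyl group beyond it. The other partner, the borane `C[BH:6]C`, has B6 at its centre, bearing two methyl groups and H6. On the right stands `C=C(CC)B(C)C`, one molecule built from both partners, with a carbon-carbon double bond at the end of the chain and boron on the internal carbon of that double bond.

As drawn, from left to right, this step is a hydroboration of an alkyne by a free monomeric borane, boron and hydrogen adding to one side over four centres.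

Now the bookkeeping, for my later self. Two bonds form: C5-B6 and C1-H6. One bond breaks: B6-H6. H6 leaves boron and ends up on C1, and B6 ends up on C5. Keep the direction straight: the two alkyne carbons differ, and as drawn boron goes to the carbon bearing the ethyl group, while H6 goes to the terminal carbon. Between C5 and C1 the drawing shows a triple bond on the left and a double bond on the right.

Atom by atom, then. C1 has two neighbours on the left, C5 and its own hydrogen, and three on the right, C5, that hydrogen and the former H6, which makes it a methylene end. C5 also goes from two neighbours to three: on the left the ethyl group and C1, on the right the ethyl group, C1 and B6. B6 has three neighbours on both sides: two methyl groups and H6 on the left, two methyl groups and C5 on the right. The two methyl groups on boron and the ethyl group on C5 stay attached throughout, and no bond inside them changes as drawn. No atom is lost, and neither side carries a formal charge.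

Counted from the complex of the two partners, the energies are electronic, at B3LYP-D3(BJ)/def2-SVP in the gas phase; how far a bond has come is measured by the share made of its change in Wiberg bond order from end to end of the path.

This step's barrier is 5.5 kcal/mol and its reaction energy -45.7 kcal/mol.

At the saddle point C5-B6 measures 1.78 Å (bond order 0.53), C1-H6 measures 1.82 Å (bond order 0.13) and B6-H6 measures 1.25 Å (bond order 0.75).

29%: so far, on the mean, the three forming and breaking bonds have come at the saddle point; over 92 steps of the class, computed alike, the median is 28%, and the middle eight tenths run from 21% to 34%: this step lies inside that span.

Cut in two at their median reaction energy, -48.9 kcal/mol, these steps part so: the more downhill half has its saddle points at a median of 26%, the other half at 29%: 3 points apart, the more downhill half the less far along, but step by step the tie is weak (a correlation of +0.27 between reaction energy and progress; under +0.50): in this class the two halves do not part clearly; this step is of the less downhill half.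

Its class beside two others computed alike, in the order of their median reaction energies; each gives that median and the median of how far the bonds have come at the saddle points: this step's own class, 92 steps: -48.9 kcal/mol, 28%; 379 steps of the kind a [2+2] cycloaddition of a ketene with a carbonyl compound to a beta-lactone: -30.4 kcal/mol, 34%; 98 steps of the kind a loss of carbon dioxide from a 1,3,4-oxadiazol-2(3H)-one to a nitrile imine: +38.4 kcal/mol, 69%.

On a next step of this step's class allow for 7 points to either side of the class's median: eight of ten or more of its steps lie within that.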